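Take a look at the two molecules, class: `O=c1o[cH:8][cH:6][cH:4][cH:2]1` and `C[C:5](c1ccc(F)cc1)=[CH2:7]`. On the ring, C2 sits next to the carbonyl carbon, and C8 is bonded to the ring oxygen. On the alkene, C5 carries a methyl group and a fluorophenyl group, while C7 is a methylene end. Now the whole step: `O=c1o[cH:8][cH:6][cH:4][cH:2]1.C[C:5](c1ccc(F)cc1)=[CH2:7]>>C[C@@:5]1(c2ccc(F)cc2)[C@H:2]2C(=O)O[C@H:8]([CH:6]=[CH:4]2)[CH2:7]1`. The step drawn here, read from left to right, is a Diels-Alder reaction of a 2-pyrone with an alkene. Two bonds form, C2-C5 and C8-C7. C5-C7 drops to a single bond, and so do C2-C4 and C6-C8, while C4-C6 rises to a double bond.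

How high is the barrier of this step? And when somebody quotes "the barrier", which number do they mean? You need a common footing before you can answer. Unless something else is named, an energy here is an electronic energy at ωB97M-V/def2-TZVP on geometries from B3LYP-D3(BJ)/def2-SVP in the gas phase, and a barrier is counted from the separated molecules.

So how high is the saddle point on that footing? The calculation finds a barrier of 20.0 kcal/mol in electronic energy above the separated molecules at ωB97M-V/def2-TZVP//B3LYP-D3(BJ)/def2-SVP in the gas phase. What comes next? Zero-point energy is the vibrational energy that every molecule keeps even in its lowest state. Include it, and you have a barrier of 21.3 kcal/mol in electronic energy with zero-point energy above the separated molecules at ωB97M-V/def2-TZVP//B3LYP-D3(BJ)/def2-SVP in the gas phase. Then enthalpy: this saddle point has a barrier of 20.8 kcal/mol in enthalpy above the separated molecules at ωB97M-V/def2-TZVP//B3LYP-D3(BJ)/def2-SVP in the gas phase. And free energy? Here you meet a barrier of 35.1 kcal/mol in free energy (harmonic, 1 atm) above the separated molecules at ωB97M-V/def2-TZVP//B3LYP-D3(BJ)/def2-SVP in the gas phase. What about the low modes? The same saddle point now shows a barrier of 35.6 kcal/mol in free energy (low modes after Grimme, 1 atm) above the separated molecules at ωB97M-V/def2-TZVP//B3LYP-D3(BJ)/def2-SVP in the gas phase. Next, change the standard state, and you arrive at a barrier of 33.2 kcal/mol in free energy (harmonic, 1 M) above the separated molecules at ωB97M-V/def2-TZVP//B3LYP-D3(BJ)/def2-SVP in the gas phase. With the low-mode treatment in place as well, the saddle point has a barrier of 33.7 kcal/mol in free energy (low modes after Grimme, 1 M) above the separated molecules at ωB97M-V/def2-TZVP//B3LYP-D3(BJ)/def2-SVP in the gas phase.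

Where does the step lead? The path ends with a reaction energy in electronic energy between the minima at the two ends of the path at B3LYP-D3(BJ)/def2-SVP in the gas phase that comes to -9.8 kcal/mol. It also has a reaction energy in electronic energy between the minima at the two ends of the path at ωB97M-V/def2-TZVP//B3LYP-D3(BJ)/def2-SVP in the gas phase that comes to -18.1 kcal/mol.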